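What do the drawn structures show? In both members the enol `C=CO` meets an aldehyde. The labelled reaction of the iminomethyl (cis) member is `O[CH:6]=[CH2:1].[H]/N=C\[CH:7]=O>>[H]/N=C\[C:7](=O)[CH2:1][CH2:6]O`, and that of the carbamimidoyl member is `O[CH:6]=[CH2:1].[H]/N=C(/N)[CH:7]=O>>[H]/N=C(/N)[C:7](=O)[CH2:1][CH2:6]O`. C1 is the methylene end of the enol, and C6 bears the hydroxyl group. C7 is the aldehyde carbon, bonded to its oxygen, to H7 and to the group that varies.

Which bonds must change? C1-C7 forms and C6-H7 forms, while C7-H7 breaks. C6-C1 drops to a single bond. The four reacting atoms make up a ring of four atoms at the transition state.

Where does the one change sit? The varied group stands on C7, an atom that takes part in the new carbon-carbon bond and gives up its hydrogen. In `[H]/N=C\[CH:7]=O` the imine carbon next to C7 carries a hydrogen. In `[H]/N=C(/N)C=O` that carbon carries an amino group.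

What would one expect from this alone? The forecaster reasoned that the barrier should depend on how readily C7 accepts the enol carbon. It thought that the plain imine group would leave C7 poor in electrons. The amino nitrogen was expected to donate its lone pair into the imine and onward into the carbonyl group (a mistake, as the carbonyl is cross-conjugated and the lone pair spreads only into the imine), so on that premise C7 should be a weaker acceptor there. The forecaster expected the iminomethyl (cis) member to have the lower barrier.

A word on the energies is needed now: unless something else is named, an energy here is an electronic energy at B3LYP-D3/TZVP in the gas phase, and a barrier is counted from the separate reactants, each as the data set optimised it on its own. The energies are the RGD1 data set's own, at B3LYP-D3/TZVP; the set assigned each saddle point to its reaction with a trained classifier and reports no path followed from any of them at a DFT level; bond orders and charges are ours, at B3LYP-D3(BJ)/def2-SVP on the data set's geometries. On the two barriers: the blind forecast that the iminomethyl (cis) member would have the lower barrier holds: the barrier in electronic energy at B3LYP-D3/TZVP in the gas phase (above the separate reactants, each as the data set optimised it on its own) for the carbamimidoyl member, 45.6 kcal/mol, is higher than that for the iminomethyl (cis) member, 41.8 kcal/mol. As for the size of the gap, the blind forecast of 2.0 kcal/mol for the gap by which the iminomethyl (cis) member would lie below the other, both barriers taken in electronic energy at B3LYP-D3/TZVP in the gas phase (above the separate reactants, each as the data set optimised it on its own), came out 1.8 kcal/mol too small, which counts as a hit. Set side by side, the barrier in electronic energy at B3LYP-D3/TZVP in the gas phase (above the separate reactants, each as the data set optimised it on its own) of the iminomethyl (cis) member lies 3.8 kcal/mol below that of the carbamimidoyl member.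

How far has each bond come at the saddle point? For what follows, the bond orders are of Wiberg's kind, in the IAO basis, at B3LYP-D3(BJ)/def2-SVP on the data set's geometries. The bond to ask about at C7 is the new one to C1: C1-C7 has made 75% of its change in bond order at the transition state of the iminomethyl (cis) member, and C1-C7 has made 80% of its change in bond order at the transition state of the carbamimidoyl member. Then the bond that C7 gives up: C7-H7 has made 33% of its change in bond order at the transition state of the iminomethyl (cis) member, and C7-H7 has made 28% of its change in bond order at the transition state of the carbamimidoyl member.

Which bond is further along within each member? C1-C7 is further along than C7-H7 at the transition state of the iminomethyl (cis) member, and at the transition state of the iminomethyl (cis) member, C1-C7 is further along than C6-H7. Likewise, at the transition state of the carbamimidoyl member, C1-C7 is further along than C7-H7, and at the transition state of the carbamimidoyl member, C1-C7 is further along than C6-H7.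

How evenly do the bonds change? In the computed bond orders, the synchronicity at the transition state of the carbamimidoyl member, 0.56, is smaller than that at the transition state of the iminomethyl (cis) member, 0.64.

What is shared? The two members are about the same in the mean share of their change in bond order that the three forming and breaking bonds have made and the share of its change in bond order that C6-H7 has made, all at the transition state. On the position of the saddle point, the transition state is central in both members.

What energy does the product side have? The reaction energy in electronic energy at B3LYP-D3/TZVP in the gas phase (between the molecules of the two sides, each as the data set optimised it on its own) for the carbamimidoyl member, -27.4 kcal/mol, and that for the iminomethyl (cis) member, -28.2 kcal/mol, are about the same.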